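What happens, bond by bond, in `C[N+:7](C)([CH2:9][CH3:1])[CH-:8][c:6]1ccc(Br)cc1>>[CH2:1]=[CH2:9].C[N:7](C)[CH2:8][c:6]1ccc(Br)cc1`, and how high is the barrier of this step?

Start with the bonds that have to be made and broken: H1-C8 forms, while H1-C1 and C9-N7 break. The step drawn here, read from left to right, is an alpha',beta elimination of a free ammonium ylide over five centres, the ylide carbon taking the beta hydrogen, giving an alkene and a tertiary amine.

Now take the reactant atom by atom. N7 carries the formal positive charge and has four carbon partners: two methyl groups, C9 and C8. C9 and C1 make up an ethyl group, with C9 bonded to N7 and C1 as the terminal methyl carbon, which bears H1 among its three hydrogens. C8 carries the formal negative charge, one hydrogen and the ring carbon C6 of a para-bromophenyl group. Counted along the bonds, C8 is joined through N7 and C9 to C1.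

On the right, C1-C9 rises to a double bond, which makes the ethene. N7 ends up neutral in the tertiary amine, and C8 ends up as a neutral methylene carbon bearing the former H1 beside its own hydrogen.

The level is B3LYP-D3(BJ)/def2-SVP throughout, and the kind of energy is electronic; a solvent model enters by single points alone, on the geometries optimised in the gas phase; each barrier stands above the reactant at its lowest located minimum. For this step a barrier of 9.2 kcal/mol in the gas phase stands beside one of 17.3 kcal/mol in a conductor-like polarizable continuum model of acetonitrile; the shift with the change of medium is +8.1 kcal/mol. Across the 35 steps counted in this class, eight of ten shifts lie from +4.5 kcal/mol to +7.9 kcal/mol, around a median of +6.3 kcal/mol; this step is one of the counted; it lies above that span. Should a further step of the class come up, the barrier in the conductor-like model of acetonitrile is estimated as the one in the gas phase plus 6.3 kcal/mol, in most cases within 1.8 kcal/mol (so far does the span reach from its median); such a margin leaves the continuum model's own error aside. For the step at hand, 9.2 kcal/mol plus 6.3 kcal/mol gives 15.5 kcal/mol; the barrier computed in the conductor-like model of acetonitrile is 17.3 kcal/mol; the two lie 1.8 kcal/mol apart, inside the margin; had nothing been added, 8.1 kcal/mol would lie between the two; a step past the span's end nearer the median may still be inside the margin, which goes by the longer side.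

How often such an estimate holds was counted on some computed cases of the class; for further cases it may hold less often.

With the geometries unchanged, a better level, ωB97M-V/def2-TZVP, gives this step a gas-phase barrier of 19.0 kcal/mol.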